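`C[C:9]#[N+:8][O-:6].CN(C)C(=O)[C:3]#[N:5]`

The structures as drawn place a methyl group on C9 of the first molecule and a dimethylamide group on C3 of the second, in the reaction `C[C:9]#[N+:8][O-:6].CN(C)C(=O)[C:3]#[N:5]>>CN(C)C(=O)[c:3]1[o:6][n:8][c:9](C)[n:5]1`. As drawn, from left to right, this step is a 1,3-dipolar cycloaddition of a nitrile oxide to a nitrile.

The nitrile oxide `C[C:9]#[N+:8][O-:6]` is a chain of C9, N8 and O6: C9 is triply bonded to N8, N8 carries a formal positive charge, and O6, singly bonded to N8, carries a formal negative charge. C9 bears the methyl group as its one substituent. In the nitrile `CN(C)C(=O)[C:3]#[N:5]`, C3 is bonded to the carbonyl carbon of the dimethylamide group, and the amide nitrogen with its two methyl groups is bonded to that same carbonyl carbon. N5 is the terminal atom, triply bonded to C3 and bearing no substituent.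

The bonds that change all lie among five atoms: C9, N8 and O6 of the nitrile oxide, and C3 and N5 of the nitrile. Two bonds form: C9-N5 joins the carbon end of the nitrile oxide to the nitrogen of the nitrile, and O6-C3 joins its oxygen end to the carbon of the nitrile. Each of C9-N8 and N5-C3 is drawn as a triple bond in its reactant. N8-O6 joins two atoms of opposite formal charge in the nitrile oxide. At the saddle point the reacting atoms form a ring of five atoms.

The product `C[c:9]1[n:8][o:6][c:3](C(=O)N(C)C)[n:5]1` has a new five-membered ring of O6, N8, C9, N5 and C3, free of formal charges, with the methyl group on C9 and the dimethylamide group on C3.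

Geometries from B3LYP-D3(BJ)/def2-SVP; on them electronic energies in the gas phase, barriers from the separated molecules. At M06-2X/def2-TZVP this step's barrier is 14.4 kcal/mol, at ωB97M-V/def2-TZVP 11.2 kcal/mol: a move by -3.2 kcal/mol. That move has a median of -2.9 kcal/mol in its class (56 steps computed alike) and runs from -3.3 kcal/mol to -2.1 kcal/mol in eight of ten: this step lies inside that span. The barrier at M06-2X/def2-TZVP with the class's median added came within 0.8 kcal/mol of the barrier at ωB97M-V/def2-TZVP in eight of ten or more of these steps: allow for as much on a next step of the class. For this step too the sum came within the allowance: 11.5 kcal/mol, 0.3 kcal/mol from its barrier at ωB97M-V/def2-TZVP; without the median added the miss is 3.2 kcal/mol; this step is itself among the 56 steps counted.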